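Reading the groups off the drawing, for later me: `CN(C)/[CH:5]=[CH:6]/[CH:2]=[CH2:9].C[N:3]=[O:7]>>CN(C)[C@H:5]1[CH:6]=[CH:2][CH2:9][N:3](C)[O:7]1`. The step drawn here, read from left to right, is a hetero-Diels-Alder reaction of a diene with a heterodienophile.

The diene is an open chain of four carbons. Its double bonds are C5-C6 and C2-C9, and the link between them is C6-C2. A dimethylamino group sits directly on the reacting carbon C5, which also bears one hydrogen. The other reacting carbon, C9, is a bare methylene end with no substituent. C6 and C2 each bear one hydrogen. The partner is nitrosomethane: a methyl group sits on the reacting nitrogen N3, which is double-bonded to the reacting oxygen O7.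

Two bonds form: C9-N3 joins the methylene end to the nitrogen, and C5-O7 joins the amino-bearing carbon to the oxygen. C2-C6 rises to a double bond. C9-C2 drops to a single bond, as do C6-C5 and N3-O7.

New in the product is a six-membered ring with N3 and O7 bonded to each other. C5 now bears the dimethylamino group, one hydrogen and O7, and is a stereocentre as drawn. N3 bears its methyl group, C9 and O7.

In this class two molecules meet at the saddle point; level, geometries and harmonic frequencies: B3LYP-D3(BJ)/def2-SVP, gas phase; both barriers count from the separated molecules. The path computed for this step runs through the exo saddle point. Zero-point energy is what a molecule's vibrations keep at absolute zero; a barrier takes in its change from starting point to saddle point. +2.4 kcal/mol: that is the correction of this step, whose barrier is 6.4 kcal/mol in electronic energy and 8.8 kcal/mol with zero-point energy. 630 steps of the class are counted: their median correction is +2.0 kcal/mol, and four of five run from +1.4 kcal/mol to +2.5 kcal/mol; this step's correction lies inside that range. For a further step of the class: its electronic barrier plus 2.0 kcal/mol, margin 0.6 kcal/mol: enough in at least four of five counted steps. Checked on this step itself: 8.4 kcal/mol from the rule, 8.8 kcal/mol from the calculation, a distance of 0.4 kcal/mol, inside the margin. On the same geometries the more reliable ωB97M-V/def2-TZVP gives this step an electronic barrier of 15.9 kcal/mol.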